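The bonds to be made in `O=[C:8]=[C:7](Cl)Cl.C[Si](C)(C)[C:1]#[CH:2]>>C[Si](C)(C)[C:1]1=[CH:2][C:8](=O)[C:7]1(Cl)Cl` are C7-C1 and C8-C2. C7 carries the two chlorine atoms and C1 carries the trimethylsilyl group, while C8 is the carbonyl carbon and C2 is the alkyne carbon that keeps its hydrogen. Among the reactants, C7-C8 is drawn as a double bond and C1-C2 as a triple bond. C7-C8 drops to a single bond, and C1-C2 is a double bond in the product.

As drawn, from left to right, this step is a [2+2] cycloaddition of a ketene with an alkyne to a cyclobutenone.

How high does the saddle point between the separated molecules lie? And is that height one number or several, once the same structures are treated at other levels of theory? A barrier is a difference of two energies, and each quoted value carries a kind of energy, a zero, a level and a medium with it. For this case the convention is as follows: unless something else is named, an energy here is an electronic energy at ωB97M-V/def2-TZVP on geometries from B3LYP-D3(BJ)/def2-SVP in the gas phase, and a barrier is counted from the separated molecules. The calculation finds a barrier of 13.2 kcal/mol in electronic energy above the separated molecules at ωB97M-V/def2-TZVP//B3LYP-D3(BJ)/def2-SVP in the gas phase for this saddle point.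

Now the structures stay fixed, and the level of theory alone is varied. The barrier in electronic energy above the separated molecules in the gas phase, always with the saddle point and the minima on both sides as optimised at B3LYP-D3(BJ)/def2-SVP, comes to 6.7 kcal/mol at B3LYP-D3(BJ)/def2-SVP, 10.2 kcal/mol at B3LYP-D3(BJ)/def2-TZVP, 9.8 kcal/mol at M06-2X/6-31G(d) and 13.2 kcal/mol at ωB97M-V/def2-TZVP. The natural reference for each comparison is the level on which the structures were optimised. Against that reference, in electronic energy in the gas phase, the change from B3LYP-D3(BJ)/def2-SVP to B3LYP-D3(BJ)/def2-TZVP//B3LYP-D3(BJ)/def2-SVP raises the barrier, counted from the separated molecules, by 3.5 kcal/mol. The second comparison runs on the same reference: in electronic energy in the gas phase, the change from B3LYP-D3(BJ)/def2-SVP to M06-2X/6-31G(d)//B3LYP-D3(BJ)/def2-SVP raises the barrier, counted from the separated molecules, by 3.1 kcal/mol.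

There remains the place where the step leads, the four-membered ring of `C[Si](C)(C)C1=CC(=O)C1(Cl)Cl`. The path ends with a reaction energy of -46.5 kcal/mol in electronic energy between the minima at the two ends of the path at B3LYP-D3(BJ)/def2-SVP in the gas phase. The calculation also finds a reaction energy of -44.9 kcal/mol in electronic energy between the minima at the two ends of the path at ωB97M-V/def2-TZVP//B3LYP-D3(BJ)/def2-SVP in the gas phase.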